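`CS[C:4](=[S:9])[O:5][CH:2]1CCC[CH2:1]1>>CS[C:4]([SH:9])=[O:5].C1C[CH:2]=[CH:1]C1`

`CO[CH2:1][CH2:2][O:5][C:4](SC)=[S:9]>>CO[CH:1]=[CH2:2].CS[C:4](=[O:5])[SH:9]`

The pair shown is made of two reactions of a single class: from left to right as drawn, a Chugaev elimination each time.

The cyclopentyl member and the 2-methoxyethyl member share the core of their left-hand sides: one molecule in which O5 links C2 to C4, C4 bears a methylthio group, and C1, bonded to C2, carries H1. Each right-hand side holds two molecules: an alkene and one and the same sulfur compound, `CS[C:4](=[O:5])[SH:9]`. The right-hand side has the new bond H1-S9, while H1-C1 and C2-O5 are lost. C1-C2 rises to a double bond, O5-C4 rises to a double bond, and C4-S9 drops to a single bond.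

The group changed is the one on O5, and it contains C1 and C2 themselves. In the cyclopentyl member, three methylene units join C1 to C2 in a five-membered ring, each end of that chain standing on an atom whose bonds change; on the right-hand side the same ring is cyclopentene, `[CH:1]1=[CH:2]CCC1`. In the 2-methoxyethyl member the group is an open chain with C2 as a methylene end. Its methoxy group sits directly on C1, on the left-hand side and on the right-hand side, where the alkene is `C=COC`.

Both reaction energies are defined alike: the difference between the separate, relaxed molecules of the two sides, with the left-hand side subtracted; reactants and products keep their gas-phase structures, and the solvent model is applied to these in a single-point calculation; lower means more negative or less positive, and a lower member is named only where the two differ by more than 1.0 kcal/mol; the four reaction energies are electronic energies, computed at B3LYP-D3(BJ)/def2-SVP.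

In the gas phase the cyclopentyl member shows a reaction energy of 12.9 kcal/mol, the 2-methoxyethyl member one of 8.3 kcal/mol; the 2-methoxyethyl member's reaction energy is the lower of the two, by 4.6 kcal/mol.

The reaction energies in a conductor-like polarizable continuum model of toluene are 11.8 kcal/mol (the cyclopentyl member) and 7.7 kcal/mol (the 2-methoxyethyl member): the 2-methoxyethyl member is lower in reaction energy by 4.1 kcal/mol.

The difference, the 2-methoxyethyl member's reaction energy less the cyclopentyl member's, is itself a reaction energy: that of a formal exchange, the 2-methoxyethyl member's reaction run forwards and the cyclopentyl member's run backwards.

Between the gas phase and the conductor-like model of toluene the shifts in reaction energy are -1.1 kcal/mol for the cyclopentyl member, -0.6 kcal/mol for the 2-methoxyethyl member; with its sign, the difference is -4.6 kcal/mol before and -4.1 kcal/mol after the change, 0.5 kcal/mol apart.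

For 75 pairs from 92 reactions of the class, a pair's difference changes by a median of 0.2 kcal/mol, against 0.6 kcal/mol for a reaction energy alone, both as sizes; in eight pairs out of ten the change is 0.5 kcal/mol or less; a lower member is named in the gas phase in 61 pairs; in the conductor-like model of toluene that member stays lower in 60, gives way in none, and the call is too close in 1; this pair is part of that count.

On a further pair from this class, take the difference in the conductor-like model of toluene to be its value in the gas phase: within 0.5 kcal/mol of that value eight times out of ten; the ranking is kept in 60 of 61 ranked pairs; single reaction energies are shifted at least twice as much, 0.6 kcal/mol against 0.2 kcal/mol in the median; agreement between the two settings is counted; the accuracy of the continuum model is a separate matter.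

This pair: a change of 0.5 kcal/mol in the difference, within the 0.5 kcal/mol that covers eight pairs in ten; the 2-methoxyethyl member stays the lower member, in the gas phase and in the conductor-like model of toluene.

How often such an estimate holds was counted on some computed cases of the class; for further cases it may hold less often.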